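Student: How high is the barrier for this cycloaddition, and which number am I meant to quote?

Tutor: Start with the drawings. The diene `[CH2:6]=[CH:7]/[CH:9]=[CH:4]/C#N` has four carbons in a row, C4, C9, C7 and C6. C4 bears the cyano group, and C6 is a bare methylene end. In the partner `[CH2:3]=[CH:2]C(=O)OC` the ester group sits on C2, while C3 is the methylene end. To reach `COC(=O)[C@@H:2]1[CH2:6][CH:7]=[CH:9][C@@H:4](C#N)[CH2:3]1`, C6-C2 forms and C4-C3 forms. C7-C9 rises to a double bond. C6-C7, C9-C4 and C2-C3 each drop to a single bond. The reacting atoms make a ring of six atoms at the transition state, in the exo arrangement.

Before any number, consider what one would expect from the structures alone. The forecaster reasoned that both partners carry electron-withdrawing groups, so that the pairing should be mismatched and slow. It reasoned that the cyano group would weaken the diene as a donor, and that the climb should exceed that of an unsubstituted diene with the same acrylate. The forecaster thought that the saddle point would also pay for the lost conjugation of the cyano group. For the reaction energy, the forecaster argued that trading two pi bonds for two sigma bonds should release much energy, with a small loss of conjugation expected in the product.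

Now the convention: unless something else is named, an energy here is an electronic energy at ωB97M-V/def2-TZVP on geometries from B3LYP-D3(BJ)/def2-SVP in the gas phase, and a barrier is counted from the separated molecules. For this saddle point the calculation finds a 17.6 kcal/mol barrier in electronic energy above the separated molecules at ωB97M-V/def2-TZVP//B3LYP-D3(BJ)/def2-SVP in the gas phase. On the height of the climb, the blind forecast of 24.5 kcal/mol for the barrier in electronic energy above the separated molecules at ωB97M-V/def2-TZVP//B3LYP-D3(BJ)/def2-SVP in the gas phase was 6.9 kcal/mol too high. The product side comes out with a reaction energy of -44.6 kcal/mol in electronic energy between the separate, relaxed molecules of the two sides at ωB97M-V/def2-TZVP//B3LYP-D3(BJ)/def2-SVP in the gas phase. The blind forecast of -39.0 kcal/mol for the reaction energy in electronic energy between the separate, relaxed molecules of the two sides at ωB97M-V/def2-TZVP//B3LYP-D3(BJ)/def2-SVP in the gas phase was 5.6 kcal/mol too high.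

The same saddle point carries other numbers as well: keeping the structures of the saddle point and of the minima on both sides as B3LYP-D3(BJ)/def2-SVP gave them, the barrier in electronic energy above the separated molecules in the gas phase is 11.9 kcal/mol at B3LYP-D3(BJ)/def2-SVP, 15.3 kcal/mol at B3LYP-D3(BJ)/def2-TZVP, 12.2 kcal/mol at PBE0-D3(BJ)/def2-TZVP and 17.6 kcal/mol at ωB97M-V/def2-TZVP. Against the level of the geometry, going from B3LYP-D3(BJ)/def2-SVP to B3LYP-D3(BJ)/def2-TZVP//B3LYP-D3(BJ)/def2-SVP, in electronic energy in the gas phase, raises the barrier, counted from the separated molecules, by 3.5 kcal/mol. With the other functional, going from B3LYP-D3(BJ)/def2-SVP to PBE0-D3(BJ)/def2-TZVP//B3LYP-D3(BJ)/def2-SVP, in electronic energy in the gas phase, moves the barrier, counted from the separated molecules, by 0.3 kcal/mol, which counts as about the same.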